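What do the structures as drawn tell before any energy is asked for? The reactant `N[c:9]1[n:7][cH:3][o:5][cH:1]1` is a five-membered ring holding an oxygen, O5, and a nitrogen, N7, with the carbon C3 between them. C9 carries an amino group and is joined to N7 on one side and to C1 on the other. C1 carries the hydrogen H1 and is joined to O5. The reacting carbons are thus neighbours, one next to the ring nitrogen, the other next to the ring oxygen.

The product is `N[C@@H:9]1[N:7]=[CH:3][O+:5]=[C-:1]1`. The former H1 now sits on C9, beside the amino group, and C1 is left bare. In the drawing C1 bears a negative formal charge and O5 a positive one. So C9-H1 forms and C1-H1 breaks, a shift of hydrogen from one carbon to the adjacent one. Around it the drawing changes as well: C9-C1 drops to a single bond, and C1-O5 rises to a double bond.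

At the saddle point, three of the named atoms form the ring of the reacting atoms, and a bond that changes lies outside that ring.

A sceptic has to know the conventions ahead of any height. Here barriers are counted from the minimum at the reactant end of the path; unless something else is named they are given in electronic energy, in the gas phase, at B3LYP-D3(BJ)/def2-SVP. The saddle point and the minima on both sides of it were optimised at B3LYP-D3(BJ)/def2-SVP, and every other level is a single point on those geometries.

How high is the step at the geometry's own level, and where does the product end lie? The optimised structures yield a barrier in electronic energy above the minimum at the reactant end of the path at B3LYP-D3(BJ)/def2-SVP in the gas phase that comes to 72.3 kcal/mol. Across the path there is a 66.7 kcal/mol reaction energy in electronic energy between the minima at the two ends of the path at B3LYP-D3(BJ)/def2-SVP in the gas phase.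

What does the dispersion term contribute to that height? Leaving it out gives a barrier in electronic energy above the minimum at the reactant end of the path at B3LYP/def2-SVP//B3LYP-D3(BJ)/def2-SVP in the gas phase that comes to 72.6 kcal/mol, and at B3LYP-D3(BJ)/def2-SVP, in electronic energy, the D3(BJ) dispersion term moves the barrier, counted from the minimum at the reactant end of the path, by 0.2 kcal/mol, which counts as about the same.

What does the next level say of the same step? The single points come out with a barrier in electronic energy above the minimum at the reactant end of the path at M06-2X/def2-TZVP//B3LYP-D3(BJ)/def2-SVP in the gas phase that comes to 69.2 kcal/mol, alongside a 63.5 kcal/mol reaction energy in electronic energy between the minima at the two ends of the path at M06-2X/def2-TZVP//B3LYP-D3(BJ)/def2-SVP in the gas phase. Against the geometry's own level, going from B3LYP-D3(BJ)/def2-SVP to M06-2X/def2-TZVP//B3LYP-D3(BJ)/def2-SVP, in electronic energy in the gas phase, lowers the barrier, counted from the minimum at the reactant end of the path, by 3.2 kcal/mol.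

One level remains, and the same two questions go to it. Its answer for the height is a barrier in electronic energy above the minimum at the reactant end of the path at ωB97M-V/def2-TZVP//B3LYP-D3(BJ)/def2-SVP in the gas phase that comes to 66.6 kcal/mol. For the two ends of the path the calculation finds a 60.8 kcal/mol reaction energy in electronic energy between the minima at the two ends of the path at ωB97M-V/def2-TZVP//B3LYP-D3(BJ)/def2-SVP in the gas phase. As for the shift, going from B3LYP-D3(BJ)/def2-SVP to ωB97M-V/def2-TZVP//B3LYP-D3(BJ)/def2-SVP, in electronic energy in the gas phase, lowers the barrier, counted from the minimum at the reactant end of the path, by 5.7 kcal/mol.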